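The bonds to be made and broken sit between the labelled atoms of `C1CC1[N+:2](=[CH2:3])[O-:4].C/[CH:8]=[CH:6]/C=O>>C[C@H:8]1[O:4][N:2](C2CC2)[CH2:3][C@@H:6]1C=O`. The step drawn here, read from left to right, is a 1,3-dipolar cycloaddition of a nitrone to an alkene. Two new bonds are needed: C3-C6 and O4-C8. Nothing comes apart completely. C3-N2 drops to a single bond, C6-C8 drops to a single bond, and N2-O4 is drawn single on both sides of the arrow.

The nitrone is `[CH2:3]=[N+:2]([O-:4])C1CC1`. N2 carries a formal positive charge and O4 a formal negative charge. N2 is bonded to three partners: O4, C3 through the double bond, and a cyclopropyl group, a three-membered carbon ring with no bond change in it. C3 is a bare methylene end, with two hydrogens and no substituent.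

The alkene is `C/[CH:8]=[CH:6]/C=O`, with its C6-C8 double bond drawn trans. C8 carries a methyl group and one hydrogen; C6 carries an aldehyde group and one hydrogen. The drawn pairing joins the nitrone's carbon C3 to C6, the carbon with the aldehyde group, and the nitrone's oxygen O4 to C8, the carbon with the methyl group. At the saddle point the reacting atoms form a ring of five atoms, and the transition state is exo, with the aldehyde's carbonyl group s-trans to the C6-C8 double bond.

The product has a new five-membered ring, made up of O4, N2, C3, C6 and C8, and the formal charges are gone. N2 is now neutral and bears the cyclopropyl group, C3 is a ring methylene, and C6 and C8 are drawn as stereocentres bearing the aldehyde and methyl groups.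

Gas phase, electronic energies, barriers from the separated molecules; the geometries come from B3LYP-D3(BJ)/def2-SVP. From B3LYP/def2-SVP to B3LYP-D3(BJ)/def2-SVP this step's barrier goes from 17.5 kcal/mol to 8.8 kcal/mol: by -8.7 kcal/mol. That move has a median of -8.6 kcal/mol in its class (299 steps computed alike) and runs from -10.1 kcal/mol to -7.3 kcal/mol in eight of ten: this step lies inside that span. For a next step of this class computed alike: add the class's median to the barrier at B3LYP/def2-SVP and allow for 1.5 kcal/mol: so near the sum came to the barrier at B3LYP-D3(BJ)/def2-SVP in eight of ten or more of these steps. For this step too the sum came within the allowance: 8.9 kcal/mol, 0.1 kcal/mol from its barrier at B3LYP-D3(BJ)/def2-SVP.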